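Start with what you can read off `O=C1CC[N+:1](=[CH2:5])[N-:3]1`: which groups sit on the atoms that react? N3 carries the formal negative charge and is bonded to a carbonyl carbon and to N1. N1 carries the formal positive charge, bears a ring methylene group and is double-bonded to C5, a methylene end outside the ring. N1 and N3 are neighbours in a five-membered ring, completed by the carbonyl carbon and two methylene carbons. Now take `c1cncc([C:4]#[CH:6])c1`: what sits on its triple bond? C4 carries a pyridine ring, joined through the carbon next but one to the ring nitrogen, and C6 carries one hydrogen. Here is the whole step as drawn: `O=C1CC[N+:1](=[CH2:5])[N-:3]1.c1cncc([C:4]#[CH:6])c1>>O=C1CC[N:1]2[CH2:5][CH:6]=[C:4](c3cccnc3)[N:3]12`. As drawn, from left to right, this step is a 1,3-dipolar cycloaddition of an azomethine imine to an alkyne. Which bonds change? C5-C6 forms, joining the methylene end to the hydrogen-bearing alkyne carbon, and N3-C4 forms, joining the negatively charged nitrogen to the carbon with the pyridine ring. In the same step C5-N1 drops to a single bond, and the triple bond C6-C4 becomes a double bond. What is new in the product? It has a new five-membered ring of N1, C5, C6, C4 and N3, which shares N1 and N3 with the old ring. N1 and N3 bear no formal charge in it. Electronic energies in the gas phase, barriers from the separated molecules; both levels on geometries from B3LYP-D3(BJ)/def2-SVP. This step's barrier reads 2.4 kcal/mol at B3LYP-D3(BJ)/def2-SVP and 6.8 kcal/mol at B3LYP-D3(BJ)/def2-TZVP, a move by +4.4 kcal/mol. In its class 392 steps are computed alike, median move +4.2 kcal/mol; eight of ten of those steps lie between +3.2 kcal/mol and +5.2 kcal/mol: this step lies inside that span. What carries over to a next step computed alike is the barrier at B3LYP-D3(BJ)/def2-SVP plus the class's median, with an allowance of 1.0 kcal/mol, as an estimate of the barrier at B3LYP-D3(BJ)/def2-TZVP: eight of ten or more of the steps counted came within the allowance. With nothing added this step's barriers at B3LYP-D3(BJ)/def2-SVP and at B3LYP-D3(BJ)/def2-TZVP lie 4.4 kcal/mol apart; the class's median added gives a sum of 6.6 kcal/mol, 0.2 kcal/mol away: within the allowance. This step is one of the 392 steps counted.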